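How does `[CH:7]#[N+:1][NH-:6].CC(=O)N[CH:4]=[CH2:8]>>CC(=O)N[C@H:4]1[CH:7]=[N:1][NH:6][CH2:8]1` run, and how high is its barrier?

Begin with the ring of atoms in which the bonds change: at the saddle point the reacting atoms form a ring of five, C7, N1, N6, C8 and C4. Let us see where those atoms come from. Three of them belong to `[CH:7]#[N+:1][NH-:6]`, a chain in which C7 carries one hydrogen and a triple bond to N1. N1 bears a formal positive charge and has a single bond to N6, which carries one hydrogen and a formal negative charge. The other two belong to `CC(=O)N[CH:4]=[CH2:8]`, where C4 and C8 share a double bond. C4 carries one hydrogen and the nitrogen of the amide group, and the acetyl part of that group stands outside the reacting atoms. C8 is a methylene end.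

The chain has two ends, C7 and N6, and the double bond has two ends, C4 and C8. Which end meets which? The product as drawn answers that: C7 is joined to C4, the carbon with the amide nitrogen, and N6 is joined to C8, the methylene end. Two bonds form, then: C7-C4 and N6-C8. In the product C7-N1 is a double bond, and C7 keeps its hydrogen. C4-C8 drops to a single bond. N1-N6 is drawn single on both sides, and the product as drawn has neutral N1 and N6, with the hydrogen still on N6. C4 now has four different neighbours, its hydrogen, the amide nitrogen, C7 and C8, and the drawing marks it as a stereocentre. The product's ring runs through C4, C7, N1, N6 and C8.

Energies are electronic, at B3LYP-D3(BJ)/def2-SVP; the barrier is counted from the complex of the two partners; each number in a solvent rests on single points at the gas-phase geometries and is set against the gas phase; 0.5 kcal/mol or less counts as about the same. For this step the calculation finds a barrier of 14.5 kcal/mol in the gas phase. In the conductor-like model acetonitrile raises the barrier by 0.8 kcal/mol and toluene raises it by 0.4 kcal/mol: the second counts as about the same as in the gas phase. In SMD acetonitrile raises the barrier by 0.2 kcal/mol and toluene lowers it by 0.3 kcal/mol: both count as about the same as in the gas phase. For toluene SMD leaves the barrier 0.7 kcal/mol below the conductor-like model's, the larger of the two gaps between the models. Charges are IAO charges. The labelled atoms are C7, N1 and N6 of the chain and C4 and C8 of the double bond; at them C7-C4 and N6-C8 form, C7-N1 goes from triple to double as drawn, and C4-C8 drops to a single bond. The labelled atoms bear 0.23 e less charge, whatever its sign, at the transition state than at the reactant end of the path. In every 100 steps computed alike whose labelled atoms bear over 0.10 e less charge, signs aside, at the transition state, acetonitrile in the conductor-like model lowers the barrier in 31, raises it in 34 and leaves it about the same in 35: this step belongs to the 34 with the higher barrier; in SMD acetonitrile leaves this step's barrier about the same.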